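`N#C/[CH:2]=[CH:6]\[CH:3]=[CH2:1].N#C/[CH:5]=[CH:4]/Cl`

Look at the ring of six reacting atoms at the saddle point: C1, C3, C6, C2, C5 and C4. You get it by laying the diene `N#C/[CH:2]=[CH:6]\[CH:3]=[CH2:1]` beside its partner `N#C/[CH:5]=[CH:4]/Cl`, and the shape of this saddle point is endo. Which bonds have to change to reach `N#C[C@@H:2]1[CH:6]=[CH:3][CH2:1][C@H:4](Cl)[C@H:5]1C#N`? Read them off the drawings. C1-C4 forms and C2-C5 forms, and these two new bonds close a cyclohexene. C1-C3 drops to a single bond, C6-C2 drops to a single bond, and C4-C5 drops to a single bond. C3-C6 rises to a double bond. In the product C2 and C5 each carry a cyano group and C4 carries the chlorine.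

Where do the structures come from? The saddle point and the minima on both sides of it were optimised at B3LYP-D3(BJ)/def2-SVP in the gas phase. Every other level you meet today is a single point on those structures.

Now to the energies, and you need the convention before any of them: what follows is electronic energy at B3LYP-D3(BJ)/def2-SVP in the gas phase wherever nothing else is named, with each barrier counted from the separated molecules.

What is open? How high is the climb to this saddle point, and how does the number differ once another level evaluates the same structures? Take the other levels one by one, keeping the method and exchanging the basis set to begin with. Start with the other small basis set: in electronic energy in the gas phase, the change from B3LYP-D3(BJ)/def2-SVP to B3LYP-D3(BJ)/6-31G(d)//B3LYP-D3(BJ)/def2-SVP moves the barrier, counted from the separated molecules, by 0.4 kcal/mol, which counts as about the same. Then comes the triple-zeta set: in electronic energy in the gas phase, the change from B3LYP-D3(BJ)/def2-SVP to B3LYP-D3(BJ)/def2-TZVP//B3LYP-D3(BJ)/def2-SVP raises the barrier, counted from the separated molecules, by 3.9 kcal/mol. With that basis set kept, the next level gives you this: in electronic energy in the gas phase, the change from B3LYP-D3(BJ)/def2-SVP to M06-2X/def2-TZVP//B3LYP-D3(BJ)/def2-SVP raises the barrier, counted from the separated molecules, by 5.8 kcal/mol. One level remains: in electronic energy in the gas phase, the change from B3LYP-D3(BJ)/def2-SVP to ωB97M-V/def2-TZVP//B3LYP-D3(BJ)/def2-SVP raises the barrier, counted from the separated molecules, by 6.5 kcal/mol.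

So what are the barriers themselves, in the same order of levels? Here you have them side by side: keeping the structures of the saddle point and of the minima on both sides as B3LYP-D3(BJ)/def2-SVP gave them, the barrier in electronic energy above the separated molecules in the gas phase is 18.3 kcal/mol at B3LYP-D3(BJ)/def2-SVP, 17.9 kcal/mol at B3LYP-D3(BJ)/6-31G(d), 22.2 kcal/mol at B3LYP-D3(BJ)/def2-TZVP, 24.1 kcal/mol at M06-2X/def2-TZVP and 24.8 kcal/mol at ωB97M-V/def2-TZVP.

And what does the step give back once the cyclohexene is closed? At the geometry's own level the calculation finds a reaction energy of -38.1 kcal/mol in electronic energy between the separate, relaxed molecules of the two sides at B3LYP-D3(BJ)/def2-SVP in the gas phase. With the other small basis set you have a reaction energy of -37.3 kcal/mol in electronic energy between the separate, relaxed molecules of the two sides at B3LYP-D3(BJ)/6-31G(d)//B3LYP-D3(BJ)/def2-SVP in the gas phase. The triple-zeta single point yields a reaction energy of -30.6 kcal/mol in electronic energy between the separate, relaxed molecules of the two sides at B3LYP-D3(BJ)/def2-TZVP//B3LYP-D3(BJ)/def2-SVP in the gas phase. The next level returns a reaction energy of -38.8 kcal/mol in electronic energy between the separate, relaxed molecules of the two sides at M06-2X/def2-TZVP//B3LYP-D3(BJ)/def2-SVP in the gas phase. The remaining level comes out with a reaction energy of -41.5 kcal/mol in electronic energy between the separate, relaxed molecules of the two sides at ωB97M-V/def2-TZVP//B3LYP-D3(BJ)/def2-SVP in the gas phase.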